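Student: Here is the reaction `CC(=O)[N-:4][N+:3](C)=[CH2:5].C[CH:2]=[CH2:6]>>CC(=O)[N:4]1[N:3](C)[CH2:5][CH2:6][C@H:2]1C`: what has to happen to its bonds, and how high is its barrier?

Tutor: Two bonds have to be made, C5-C6 and N4-C2, and two others stay in place with a change of order: C5-N3 drops to a single bond, and C6-C2 drops to a single bond. The step drawn here, read from left to right, is a 1,3-dipolar cycloaddition of an azomethine imine to an alkene.

Let us take the molecules in turn. The azomethine imine has a backbone of three atoms, N4, N3 and C5. N4 carries the formal negative charge and bears an acetyl group, whose carbonyl carbon is bonded directly to N4. N3 carries the formal positive charge and bears a methyl group. C5 is a methylene end, joined to N3 by the double bond of the drawing. The bond between the two nitrogens is drawn single on both sides of the arrow and stays as it is.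

The alkene is propene. Its double bond runs between C2 and C6: C6 is a methylene end with two hydrogens, and C2 bears one hydrogen and a methyl group.

The pairing of the atoms is therefore fixed by the drawing: C5, the carbon end of the azomethine imine, meets C6, the methylene end of the alkene, and N4, the nitrogen end, meets C2, the carbon with the methyl group.

The product is a saturated five-membered ring of N4, N3, C5, C6 and C2, with no formal charge left on either nitrogen. C2 is a stereocentre in it, drawn in one configuration.

Both barriers are electronic energies in the gas phase, counted from the separated molecules, on geometries from B3LYP-D3(BJ)/def2-SVP. Between B3LYP-D3(BJ)/def2-SVP and B3LYP-D3(BJ)/def2-TZVP this step's barrier moves by +3.6 kcal/mol: from 5.7 kcal/mol to 9.3 kcal/mol. Eight of ten of the 95 steps of its class computed alike show a move between +3.5 kcal/mol and +5.0 kcal/mol, with a median of +4.2 kcal/mol: this step lies inside that span. What to allow for on a next step of this class computed alike: 0.8 kcal/mol around the barrier at B3LYP-D3(BJ)/def2-SVP with the class's median added, as in eight of ten or more of these steps. This step's own sum, 9.9 kcal/mol, misses its barrier at B3LYP-D3(BJ)/def2-TZVP by 0.6 kcal/mol: within the allowance; without the median added the miss is 3.6 kcal/mol; this step is itself among the 95 steps counted.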